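`O=[c:4]1[o:9][n:8][c:5](-[c:1]2ccccn2)[o:3]1>>O=[C:4]=[O:9].c1cc[c:1]([N:8]=[C:5]=[O:3])nc1`

`O=[c:4]1[o:9][n:8][c:5](-[c:1]2ccco2)[o:3]1>>O=[C:4]=[O:9].c1co[c:1]([N:8]=[C:5]=[O:3])c1`

Read from left to right, both reactions drawn here are of one class: each is a loss of carbon dioxide from a dioxazolone to an isocyanate (the Lossen type).

The single change between the two structures is the group on C5: the 2-pyridyl member carries a 2-pyridyl group there, and the 2-furyl member carries a 2-furyl group. The 2-pyridyl group is a ring of six atoms, one of them nitrogen; the 2-furyl group is a ring of five atoms, one of them oxygen. In each member that ring nitrogen or oxygen stands next to C1, the ring carbon bonded to C5. The rest of each reactant is the same five-membered ring. Going round it, C4 carries a carbonyl oxygen and is bonded to O9 and O3, O9 is bonded to N8, N8 has a double bond to C5, and C5 is bonded to O3. In both reactions C1-N8 forms, while C1-C5, N8-O9 and C4-O3 break. C5-O3 rises to a double bond, and O9-C4 does too. The changed group therefore sits directly on the reacting atoms: its own C1 is one of them. The products are carbon dioxide, made up of C4, O9 and the carbonyl oxygen, and an isocyanate in which C1 is bonded to N8, N8 to C5 and C5 to O3.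

One set of geometries, from B3LYP-D3(BJ)/def2-SVP, serves both kinds of energy, and the harmonic frequencies come from there too; no lower barrier is named where the two lie within 1.0 kcal/mol; all barriers here come from one level, B3LYP-D3(BJ)/def2-SVP, in the gas phase; the zero of both barriers is the reactant at its lowest located minimum; the zero-point-corrected energy is the electronic energy plus the zero-point energy of the harmonic vibrations.

In electronic energy the barrier is 41.5 kcal/mol for the 2-pyridyl member and 40.3 kcal/mol for the 2-furyl member: the 2-furyl member has the lower barrier, by 1.2 kcal/mol.

In the zero-point-corrected energy the calculation gives 38.2 kcal/mol for the 2-pyridyl member and 37.3 kcal/mol for the 2-furyl member; the gap, 0.9 kcal/mol, is too close to call.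

Between electronic energy and the zero-point-corrected energy the two barriers move by -3.3 kcal/mol (the 2-pyridyl member) and -3.0 kcal/mol (the 2-furyl member); the 2-furyl member's barrier less the 2-pyridyl member's makes a gap of -1.2 kcal/mol before the change and of -0.9 kcal/mol after, a move of 0.3 kcal/mol.

Among 269 counted pairs that 190 reactions of the class form, a gap moves by 0.1 kcal/mol in the median where a barrier moves by 3.2 kcal/mol (sizes alone), and by 0.1 kcal/mol or less in eight pairs of ten; 63 of the pairs have a gap that is called in electronic energy: in the zero-point-corrected energy the order is kept in 55 of these, turned round in none and too close to call in 8; this pair is among those counted.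

With a further pair of the class in view, the estimate of the gap in the zero-point-corrected energy is the gap in electronic energy, to within 0.1 kcal/mol in eight cases of ten; the barriers themselves move at least twice as far: 3.2 kcal/mol in the median against 0.1 kcal/mol; these numbers leave aside how near the harmonic treatment comes to the truth.

Worked on this pair: a move of 0.3 kcal/mol, beyond the allowance of 0.1 kcal/mol; the pair's order, called in electronic energy, comes too close to call in the zero-point-corrected energy.

How often such an estimate holds was counted on some computed cases of the class; for further cases it may hold less often.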